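`C[CH-:4][S@@+:7](C)[C:9](C)(C)[CH3:1]>>C[CH2:4][S:7]C.C[C:9](C)=[CH2:1]`

`C[S@+:7]([CH-:4]c1ccco1)[C:9](C)(C)[CH3:1]>>C[S:7][CH2:4]c1ccco1.C[C:9](C)=[CH2:1]`

One class holds both reactions shown: taken from left to right as drawn, either one is an alpha',beta elimination of a free sulfonium ylide over five centres, the ylide carbon taking the beta hydrogen, giving an alkene and a sulfide.

The single change between the two structures is the group on C4: a methyl group in the methyl member, a 2-furyl group in the 2-furyl member. On the left-hand side of each reaction stands one molecule, a free sulfonium ylide. Its S7 bears a formal positive charge and is bonded to C4, which bears a formal negative charge, to a methyl group, and to C9 of a tert-butyl group. C1 is one of the three methyl carbons on C9, and H1 is one of the hydrogens on C1. On the right-hand side stand two neutral molecules: a sulfide and the alkene isobutene, which holds C1 and C9. The sulfide is ethyl methyl sulfide in the methyl member and furfuryl methyl sulfide in the 2-furyl member. In both reactions, H1-C4 forms, and C1-C9 rises to a double bond. H1-C1 breaks, and C9-S7 breaks. The changed group sits on C4 on both sides, on an atom whose bonds change and next to S7. On the right-hand side it belongs to the sulfide; the alkene holds none of it.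

Which member has the lower, that is the more negative, reaction energy is said only for differences above 1.0 kcal/mol; the four numbers rest on the structures optimised at B3LYP-D3(BJ)/def2-SVP, on which the harmonic frequencies are computed at the same level; one definition serves both members: right-hand side less left-hand side, taken between the separate, relaxed molecules of the two sides; the level B3LYP-D3(BJ)/def2-SVP and the gas phase are common to the four reaction energies; the zero-point-corrected energy of a molecule is its electronic energy together with what its harmonic vibrations hold at absolute zero.

The reaction energies in electronic energy are -33.1 kcal/mol (the methyl member) and -20.7 kcal/mol (the 2-furyl member); the methyl member's reaction energy is the lower of the two, by 12.4 kcal/mol.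

Taken in the zero-point-corrected energy, the reaction energy is -34.0 kcal/mol in the methyl member's case and -22.0 kcal/mol in the 2-furyl member's: a difference of 12.0 kcal/mol, and the methyl member lies lower.

Run the 2-furyl member's reaction forwards and the methyl member's backwards, on paper: the energy of that exchange is the 2-furyl member's reaction energy less the methyl member's.

The shifts from electronic energy to the zero-point-corrected energy are -0.9 kcal/mol (the methyl member) and -1.3 kcal/mol (the 2-furyl member); the difference was +12.4 kcal/mol and becomes +12.0 kcal/mol: a change of 0.4 kcal/mol.

Within the class (45 counted pairs from 38 reactions), the median shift of a reaction energy is 1.0 kcal/mol in size, the median change of a difference 0.2 kcal/mol; eight in ten differences change by 0.4 kcal/mol or less; a lower member is named in electronic energy in 33 pairs; in the zero-point-corrected energy that member stays lower in 32, gives way in none, and the call is too close in 1; the pairs counted for the class include this pair.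

For a pair of the class that was not counted, the difference in electronic energy is kept as the estimate in the zero-point-corrected energy, with 0.4 kcal/mol either way covering eight cases out of ten; the lower member stays the lower in 32 of 33 pairs that can be ranked; one reaction energy alone shifts by 1.0 kcal/mol in the median, at least double the 0.2 kcal/mol of a difference; agreement between the two settings is counted; the accuracy of the harmonic treatment is a separate matter.

In this pair the difference changes by 0.4 kcal/mol, within the rule's 0.4 kcal/mol; and the methyl member keeps the lower reaction energy from electronic energy to the zero-point-corrected energy.

How often such an estimate holds was counted on some computed cases of the class; for further cases it may hold less often.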